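At the reactant end of the path I have two separate molecules in front of me, with every bond still as drawn: `C=C[N:8]=[N+:2]=[N-:5].COC(OC)/[CH:9]=[CH:6]/C>>C=C[N:8]1[N:2]=[N:5][C@@H:6](C)[C@@H:9]1C(OC)OC`. The step drawn here, read from left to right, is a 1,3-dipolar cycloaddition of an azide to an alkene.

Take the azide. N8 carries the vinyl group and is double-bonded to N2, which bears the formal positive charge. N2 is in turn double-bonded to the terminal N5, which bears the formal negative charge. Now the alkene. C9 and C6 share the double bond, and each carries one hydrogen. C6 also carries a methyl group, while C9 carries a carbon with two methoxy groups on it.

Reading across the arrow, N8 ends up joined to C9 and N5 ends up joined to C6. Those are the two new bonds. N8-N2 drops to a single bond, and C9-C6 drops to a single bond. The product holds a ring of five atoms, three nitrogens and two carbons. The vinyl group stays on N8 with its double bond as drawn, and the methyl group and the carbon with the two methoxy groups hang off the ring. Nothing leaves: every atom of both molecules reappears in the product, so the drawing is a clean addition.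

As somebody who makes molecules, I want to know what this step costs and where its top lies. Two conventions come next. The setting, unless another is named: electronic energy, B3LYP-D3(BJ)/def2-SVP, the gas phase, with a barrier measured from the complex of the two partners. Also, bond orders are Wiberg bond orders in the IAO basis and charges are IAO charges.

Where on the path does the transition state lie? The transition state comes at 44% of the stretch of the path in which the bonds change. How far have the bond changes come there? Judged by how far the bond changes have come at the transition state, 35% on average (under 40% early, over 60% late), the transition state is early; the per cent of the stretch says where it lies on the way, which is another measure. What do N8-C9 and N5-C6 look like at that point? At 44% of the stretch of the path in which the bonds change, the electronic energy at B3LYP-D3(BJ)/def2-SVP in the gas phase is 19.2 kcal/mol above the complex of the two partners, with N8-C9 at 2.18 Å (bond order 0.31), N5-C6 at 2.10 Å (0.37).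

How high is the barrier that a chemist has to pay for? The calculation arrives at a barrier that comes to 19.2 kcal/mol above the complex of the two partners, in electronic energy at B3LYP-D3(BJ)/def2-SVP in the gas phase. Beside it stands a barrier that comes to 24.3 kcal/mol above the complex of the two partners, in electronic energy at ωB97M-V/def2-TZVP//B3LYP-D3(BJ)/def2-SVP in the gas phase.

Then look again at N8 with C9 and N5 with C6: at 76% of the stretch of the path in which the bonds change, the electronic energy at B3LYP-D3(BJ)/def2-SVP in the gas phase is 6.7 kcal/mol above the complex of the two partners, with N8-C9 at 1.88 Å (bond order 0.68), N5-C6 at 1.72 Å (0.79). At 76% of that stretch the path is not yet at its end: the energy there lies 28.9 kcal/mol above the minimum at the product end of the path. The step as a whole carries a -22.2 kcal/mol reaction energy between the minima at the two ends of the path, in electronic energy at B3LYP-D3(BJ)/def2-SVP in the gas phase.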